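Question: what does exchanging the difluoromethyl group for the trifluoromethoxy group do to the barrier of this azide and alkyne cycloaddition, and what does each transition state look like?

Answer: start with the structures. The difluoromethyl member is drawn as `Fc1cccc([N:7]=[N+:1]=[N-:5])c1.FC(F)C[C:8]#[CH:6]>>Fc1cccc(-[n:7]2[n:1][n:5][c:8](CC(F)F)[cH:6]2)c1`, and the trifluoromethoxy member as `Fc1cccc([N:7]=[N+:1]=[N-:5])c1.FC(F)(F)OC[C:8]#[CH:6]>>Fc1cccc(-[n:7]2[n:1][n:5][c:8](COC(F)(F)F)[cH:6]2)c1`. The azide `[N-:5]=[N+:1]=[N:7]c1cccc(F)c1` is common to both reactions. Its fluorophenyl ring stands on N7, N1 is the central nitrogen, and N5 is the terminal nitrogen and carries no group. The alkynes are `[CH:6]#[C:8]CC(F)F` and `[CH:6]#[C:8]COC(F)(F)F`. In each, C6 carries a hydrogen and C8 carries a methylene. That methylene bears the difluoromethyl group in one member and the trifluoromethoxy group in the other. The change therefore sits further off, neither on a reacting atom nor next to one. Nothing on N7, N1, N5 or C6 differs between the two reactions. Two bonds form, N7-C6 and N5-C8, and the triazole ring closes.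

The forecaster reasoned that each fluorinated group would act on the triple bond by an inductive pull weakened through the methylene. The forecaster judged that the oxygen and three fluorines of the trifluoromethoxy group would pull harder than the difluoromethyl group. The alkyne carrying them should then be slightly the more reactive partner. The forecaster expected the two barriers to be nearly identical, with the trifluoromethoxy member marginally lower.

Unless something else is named, an energy here is an electronic energy at ωB97M-V/def2-TZVP on geometries from B3LYP-D3(BJ)/def2-SVP in the gas phase and a barrier is counted from the separated molecules. On the order of the two members, the blind forecast that the two barriers would come out about the same does not hold: the barrier in electronic energy above the separated molecules at ωB97M-V/def2-TZVP//B3LYP-D3(BJ)/def2-SVP in the gas phase for the trifluoromethoxy member, 18.1 kcal/mol, is lower than that for the difluoromethyl member, 19.8 kcal/mol. The blind forecast of 0.4 kcal/mol for the gap between the two barriers in electronic energy above the separated molecules at ωB97M-V/def2-TZVP//B3LYP-D3(BJ)/def2-SVP in the gas phase came out 1.3 kcal/mol too small. Read from one member to the other, the barrier in electronic energy above the separated molecules at ωB97M-V/def2-TZVP//B3LYP-D3(BJ)/def2-SVP in the gas phase of the difluoromethyl member lies 1.7 kcal/mol above that of the trifluoromethoxy member.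

Now the transition states. By bond order is meant the Wiberg bond order in the IAO basis, at B3LYP-D3(BJ)/def2-SVP. The changed group hangs from the methylene on C8. The bond to look at next is therefore N5-C8, then N7-C6 at the other end of the alkyne. How far has each of them come in each member? At the transition state of the difluoromethyl member, N5-C8 and N7-C6 are about equally far along, and at the transition state of the trifluoromethoxy member, N5-C8 and N7-C6 are about equally far along. Set side by side across the pair, the two members are about the same in the mean share of their change in bond order that the two forming bonds have made, the share of its change in bond order that N7-C6 has made, the share of its change in bond order that N5-C8 has made and the synchronicity, all at the transition state.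

Where on the path does the saddle point stand? The transition state is early in both members.

Where does the step end? At the triazole products, the reaction energy in electronic energy between the separate, relaxed molecules of the two sides at ωB97M-V/def2-TZVP//B3LYP-D3(BJ)/def2-SVP in the gas phase for the trifluoromethoxy member, -74.3 kcal/mol, is lower than that for the difluoromethyl member, -73.0 kcal/mol.

Finally, for the method that supplied the geometries, the barrier in electronic energy above the separated molecules at B3LYP-D3(BJ)/def2-SVP in the gas phase for the difluoromethyl member, 13.7 kcal/mol, is higher than that for the trifluoromethoxy member, 12.3 kcal/mol.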